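A: Start with the drawing, `CO[C:7]([O:1][C@@H:5](Oc1ccccc1)[CH:6]=[CH2:8])=[CH2:2]>>CO[C:7](=[O:1])[CH2:2][CH2:8]/[CH:6]=[CH:5]\Oc1ccccc1`. On the left, C7 carries a methoxy group and O1 and is double-bonded to the methylene carbon C2, while C5 carries a phenoxy group, O1 and the vinyl unit C6-C8.

B: And what does the drawing ask to change?

A: C2-C8 forms and O1-C5 breaks. C7-O1 rises to a double bond, C5-C6 rises to a double bond, and C2-C7 and C6-C8 each drop to a single bond. On the right, the methoxy group sits on an ester carbon and the phenoxy group sits on the C5-C6 double bond. At the saddle point the reacting atoms form a ring of six atoms, laid out as a boat. As drawn, from left to right, this step is a Claisen-type [3,3]-sigmatropic rearrangement of an allyl vinyl or allyl aryl ether, sulfide or amine.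

B: What would one expect from the structures alone?

A: The forecaster reasoned that trading the C2-C7 double bond for an ester carbonyl should be a large gain. It thought that the methoxy and phenoxy groups would add a little through conjugation in the product. The forecaster argued that the electron-rich C2 and the phenoxy group on C5 should make the shift easier than in the unsubstituted parent. It reasoned that the boat would cost extra, since the two fragments should eclipse.

B: How high does the saddle point lie?

A: The level is ωB97M-V/def2-TZVP//B3LYP-D3(BJ)/def2-SVP in the gas phase, the energies are given in electronic energy and a barrier is counted from the reactant at its lowest located minimum, unless something else is named. The calculation gives a barrier of 25.3 kcal/mol at ωB97M-V/def2-TZVP//B3LYP-D3(BJ)/def2-SVP in the gas phase, in electronic energy, above the reactant at its lowest located minimum. The blind forecast of 27.0 kcal/mol for the barrier in electronic energy above the reactant at its lowest located minimum at ωB97M-V/def2-TZVP//B3LYP-D3(BJ)/def2-SVP in the gas phase lies 1.7 kcal/mol over the calculated value and counts as a hit.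

B: That is one kind of energy. What comes beside it?

A: The first stop is a barrier of 24.1 kcal/mol at ωB97M-V/def2-TZVP//B3LYP-D3(BJ)/def2-SVP in the gas phase, in electronic energy with zero-point energy, above the reactant at its lowest located minimum. The next stop is a barrier of 23.9 kcal/mol at ωB97M-V/def2-TZVP//B3LYP-D3(BJ)/def2-SVP in the gas phase, in enthalpy, above the reactant at its lowest located minimum.

B: And the free energy of activation?

A: That is the gap in free energy between the transition state and the reactant, with enthalpy and entropy both counted. Here we have a barrier of 24.9 kcal/mol at ωB97M-V/def2-TZVP//B3LYP-D3(BJ)/def2-SVP in the gas phase, in free energy (harmonic, 1 atm), above the reactant at its lowest located minimum. A change of standard state gives a barrier of 24.9 kcal/mol at ωB97M-V/def2-TZVP//B3LYP-D3(BJ)/def2-SVP in the gas phase, in free energy (harmonic, 1 M), above the reactant at its lowest located minimum. The treatment of low modes gives a barrier of 24.4 kcal/mol at ωB97M-V/def2-TZVP//B3LYP-D3(BJ)/def2-SVP in the gas phase, in free energy (low modes after Grimme, 1 atm), above the reactant at its lowest located minimum. With both changes, the value is a barrier of 24.4 kcal/mol at ωB97M-V/def2-TZVP//B3LYP-D3(BJ)/def2-SVP in the gas phase, in free energy (low modes after Grimme, 1 M), above the reactant at its lowest located minimum.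

B: Does the starting point of the count matter?

A: The path begins at a minimum of its own, and that zero gives a barrier of 22.6 kcal/mol at ωB97M-V/def2-TZVP//B3LYP-D3(BJ)/def2-SVP in the gas phase, in electronic energy, above the minimum at the reactant end of the path.

B: Where does the step lead?

A: The step shows a reaction energy of -36.2 kcal/mol at B3LYP-D3(BJ)/def2-SVP in the gas phase, in electronic energy, between the minima at the two ends of the path. The calculation adds a reaction energy of -35.9 kcal/mol at ωB97M-V/def2-TZVP//B3LYP-D3(BJ)/def2-SVP in the gas phase, in electronic energy, between the minima at the two ends of the path. The step also has a reaction energy of -33.2 kcal/mol at ωB97M-V/def2-TZVP//B3LYP-D3(BJ)/def2-SVP in the gas phase, in electronic energy, between the reactant and the product, each at its lowest located minimum. The blind forecast of -21.0 kcal/mol for the reaction energy in electronic energy between the reactant and the product, each at its lowest located minimum at ωB97M-V/def2-TZVP//B3LYP-D3(BJ)/def2-SVP in the gas phase lies 12.2 kcal/mol over the calculated value.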